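A forecaster working blind had the drawn structures of this step, the bonds that were to change, the level and the medium to go on, and it had no number from the calculation. No barrier, no length at the saddle point and no charge were open to it. The step as drawn is `C[C:6]1=[C:7](c2cccc(C(F)(F)F)c2)[O:8][C:3](=[O:1])[C:9]1=[O:10]>>C[C:6]([C:7](c1cccc(C(F)(F)F)c1)=[O:8])=[C:9]=[O:10].[C-:3]#[O+:1]`. The step drawn here, read from left to right, is a loss of carbon monoxide from a furan-2,3-dione to an alpha-oxoketene. The reactant holds a five-membered ring. That ring runs through C6, C7, O8, C3 and C9. C3 carries the exocyclic oxygen O1 and C9 carries the exocyclic oxygen O10, so two carbonyl carbons stand side by side. C6 bears a methyl group and C7 bears an aryl ring with a trifluoromethyl group, and a double bond joins C6 to C7. Both ring bonds of C3 break, O8-C3 and C3-C9, and C3 leaves with O1 as carbon monoxide, `[C-]#[O+]`. The other four ring atoms open into the alpha-oxoketene `C[C:6](=[C:9]=[O:10])[C:7](=[O:8])c1cccc(C(F)(F)F)c1`, in which C9 is the central carbon of the ketene. In that product O8-C7 rises to a double bond, C6-C7 drops to a single bond and C9-C6 rises to a double bond, while in the carbon monoxide C3-O1 rises to a triple bond.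

The forecaster reasoned that C3-C9 would be the weaker of the two bonds because it joined two adjacent carbonyl carbons. It reasoned that the rupture of C3-C9 would directly generate the ketene. The forecaster judged that O8-C3 would keep some strength as an ester-type bond. The forecaster expected C3-C9 to be the more stretched of the two at the transition state and O8-C3 to be only moderately elongated. The forecaster thought that carbon monoxide would be an extremely stable fragment. It thought that conjugation of the ketene with the aryl ketone would stabilise the other fragment. It still expected the conjugated cyclic reactant to face a barrier. The forecaster concluded that the transition state would sit near the middle of the path because one bond would be further broken than the other.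

Energies come next. Throughout, barriers are counted from the minimum at the reactant end of the path; unless something else is named they are given in electronic energy, in the gas phase, at ωB97M-V/def2-TZVP//B3LYP-D3(BJ)/def2-SVP. The climb from the ring to the saddle point comes out as a barrier of 32.7 kcal/mol in electronic energy above the minimum at the reactant end of the path at ωB97M-V/def2-TZVP//B3LYP-D3(BJ)/def2-SVP in the gas phase. The blind forecast of 32.0 kcal/mol for the barrier in electronic energy above the minimum at the reactant end of the path at ωB97M-V/def2-TZVP//B3LYP-D3(BJ)/def2-SVP in the gas phase lies 0.7 kcal/mol under the calculated value and counts as a hit. Across the whole step the calculation assigns a 17.0 kcal/mol reaction energy in electronic energy between the minima at the two ends of the path at ωB97M-V/def2-TZVP//B3LYP-D3(BJ)/def2-SVP in the gas phase.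

The structure at the top carries a single imaginary frequency of 201i cm-1, and the path has a single stage. On the oxygen side of the departing carbon, the path runs from O8-C3 at 1.38 Å at the reactant end of the path to O8-C3 at 2.13 Å at the transition state. The forecast of 1.80 Å for O8-C3 is 0.33 Å shorter than the calculated value. The bond between the two carbonyl carbons goes from C3-C9 at 1.55 Å at the reactant end of the path to C3-C9 at 2.14 Å at the transition state. The forecast of 2.02 Å for C3-C9 is 0.12 Å shorter than the calculated value and counts as a hit. In the motion over the top, O8-C3 makes up 35% of the stretching of the two breaking bonds in the imaginary mode, and C3-C9 makes up 65% of the stretching of the two breaking bonds in the imaginary mode.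

To say how far each bond has come, by bond order is meant the Wiberg bond order in the IAO basis, by charge the IAO charge, at B3LYP-D3(BJ)/def2-SVP. The departing carbon has C3 with a charge of 0.47 e at the reactant end of the path against C3 with a charge of 0.26 e at the transition state. The neighbouring ketene carbon has C9 with a charge of 0.29 e at the reactant end of the path against C9 with a charge of 0.43 e at the transition state. The ring oxygen has O8 with a charge of -0.32 e at the reactant end of the path against O8 with a charge of -0.42 e at the transition state. At the transition state the calculation has O8-C7 with a bond order of 1.59, C6-C7 with a bond order of 1.18 and C9-C6 with a bond order of 1.44. The exocyclic oxygens show C3-O1 with a bond order of 2.41 and C9-O10 with a bond order of 1.97. The bond order of C3-C9 at the transition state, 0.31, is larger than that of O8-C3, 0.21. O8-C3 has made 80% of its change in bond order at the transition state, and C3-C9 has made 65% of its change in bond order. O8-C3 is further along than C3-C9 at the transition state, and along the path O8-C3 changes before C3-C9. The forecaster's guess that C3-C9 would be the more stretched and further broken of the two does not hold. The two breaking bonds have made 72% of their change in bond order on average at the transition state, with a synchronicity of 0.89 at the transition state. The blind forecast that the transition state would be central does not hold: this is a late transition state.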